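`CC[CH2:5][C:6](C)(C)[N+:8](=[O:3])[O-:9]`

Let us start with what sits where. The nitro group stands on C6 beside two methyl groups, and next door C5 carries an ethyl group and H5. We write the step on the board as `CC[CH2:5][C:6](C)(C)[N+:8](=[O:3])[O-:9]>>CC[CH:5]=[C:6](C)C.[N:8](=[O:3])[OH:9]`.

As drawn, from left to right, this step is a five-centre loss of nitrous acid from a nitroalkane.

Reading the drawing, we see that C6-N8 and H5-C5 break, H5-O9 forms, and C5-C6 rises to a double bond. The forecaster reasoned that a strong carbon-hydrogen bond and a carbon-nitrogen bond would both be largely broken before the weaker oxygen-hydrogen bond and the pi bond were formed. It judged that the tertiary carbon-nitrogen bond would ease the climb relative to a primary case. The forecaster expected the trisubstituted alkene to stabilise both the transition state and the products. It reasoned that breaking the carbon-nitrogen bond and the carbon-hydrogen bond against forming the oxygen-hydrogen bond and the pi bond would leave the step uphill, and that the stable alkene would temper that climb.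

Now we need an energy, and we fix our terms: the level is ωB97M-V/def2-TZVP//B3LYP-D3(BJ)/def2-SVP in the gas phase and the energies are given in electronic energy, unless something else is named; a barrier is counted from the reactant at its lowest located minimum. For the saddle point, the calculation finds a 46.3 kcal/mol barrier in electronic energy above the reactant at its lowest located minimum at ωB97M-V/def2-TZVP//B3LYP-D3(BJ)/def2-SVP in the gas phase.

The blind forecast of 40.0 kcal/mol for the barrier in electronic energy above the reactant at its lowest located minimum at ωB97M-V/def2-TZVP//B3LYP-D3(BJ)/def2-SVP in the gas phase was 6.3 kcal/mol too low.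

Let us walk along the kinds of energy. The first stop is a 40.9 kcal/mol barrier in electronic energy with zero-point energy above the reactant at its lowest located minimum at ωB97M-V/def2-TZVP//B3LYP-D3(BJ)/def2-SVP in the gas phase. The second stop is a 41.3 kcal/mol barrier in enthalpy above the reactant at its lowest located minimum at ωB97M-V/def2-TZVP//B3LYP-D3(BJ)/def2-SVP in the gas phase. Then we reach a 40.6 kcal/mol barrier in free energy (harmonic, 1 atm) above the reactant at its lowest located minimum at ωB97M-V/def2-TZVP//B3LYP-D3(BJ)/def2-SVP in the gas phase.

The treatment of low modes after Grimme places each vibration's entropy between that of a harmonic oscillator and that of a free rotor, closer to the rotor the softer the vibration, while zero-point energy and enthalpy stay harmonic. With that treatment we arrive at a 40.3 kcal/mol barrier in free energy (low modes after Grimme, 1 atm) above the reactant at its lowest located minimum at ωB97M-V/def2-TZVP//B3LYP-D3(BJ)/def2-SVP in the gas phase. The change of standard state brings us to a 40.6 kcal/mol barrier in free energy (harmonic, 1 M) above the reactant at its lowest located minimum at ωB97M-V/def2-TZVP//B3LYP-D3(BJ)/def2-SVP in the gas phase. Beside it we write a 40.3 kcal/mol barrier in free energy (low modes after Grimme, 1 M) above the reactant at its lowest located minimum at ωB97M-V/def2-TZVP//B3LYP-D3(BJ)/def2-SVP in the gas phase.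

Now the geometries stay put and the method varies: the barrier in electronic energy above the reactant at its lowest located minimum in the gas phase, always with the saddle point and the minima on both sides as optimised at B3LYP-D3(BJ)/def2-SVP, comes to 43.1 kcal/mol at B3LYP-D3(BJ)/def2-SVP, 51.7 kcal/mol at M06-2X/6-31G(d), 48.1 kcal/mol at M06-2X/def2-TZVP, 46.2 kcal/mol at PBE0-D3(BJ)/def2-SVP and 46.3 kcal/mol at ωB97M-V/def2-TZVP. One by one, set against B3LYP-D3(BJ)/def2-SVP, M06-2X/6-31G(d)//B3LYP-D3(BJ)/def2-SVP raises the barrier, counted from the reactant at its lowest located minimum, by 8.6 kcal/mol, both in electronic energy in the gas phase. Next, set against B3LYP-D3(BJ)/def2-SVP, M06-2X/def2-TZVP//B3LYP-D3(BJ)/def2-SVP raises the barrier, counted from the reactant at its lowest located minimum, by 5.0 kcal/mol, both in electronic energy in the gas phase. Then, set against B3LYP-D3(BJ)/def2-SVP, PBE0-D3(BJ)/def2-SVP//B3LYP-D3(BJ)/def2-SVP raises the barrier, counted from the reactant at its lowest located minimum, by 3.1 kcal/mol, both in electronic energy in the gas phase.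

The solvent models come last on this board. For acetonitrile, going from the gas phase to a conductor-like polarizable continuum model of acetonitrile at B3LYP-D3(BJ)/def2-SVP, in electronic energy, moves the barrier, counted from the reactant at its lowest located minimum, by 0.7 kcal/mol, which counts as about the same. Its second model gives this: going from the gas phase to the SMD (solvation model based on density) continuum model of acetonitrile at B3LYP-D3(BJ)/def2-SVP, in electronic energy, moves the barrier, counted from the reactant at its lowest located minimum, by 0.5 kcal/mol, which counts as about the same. For toluene, going from the gas phase to a conductor-like polarizable continuum model of toluene at B3LYP-D3(BJ)/def2-SVP, in electronic energy, moves the barrier, counted from the reactant at its lowest located minimum, by 0.3 kcal/mol, which counts as about the same. Its second model gives this: going from the gas phase to the SMD (solvation model based on density) continuum model of toluene at B3LYP-D3(BJ)/def2-SVP, in electronic energy, moves the barrier, counted from the reactant at its lowest located minimum, by 0.4 kcal/mol, which counts as about the same.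

We finish with where the step leads. The calculation gives a reaction energy of 18.1 kcal/mol in electronic energy between the minima at the two ends of the path at B3LYP-D3(BJ)/def2-SVP in the gas phase. We also note a reaction energy of 16.0 kcal/mol in electronic energy between the minima at the two ends of the path at ωB97M-V/def2-TZVP//B3LYP-D3(BJ)/def2-SVP in the gas phase. Finally we write down a reaction energy of 22.7 kcal/mol in electronic energy between the separate, relaxed molecules of the two sides at ωB97M-V/def2-TZVP//B3LYP-D3(BJ)/def2-SVP in the gas phase.

The blind forecast of 14.0 kcal/mol for the reaction energy in electronic energy between the separate, relaxed molecules of the two sides at ωB97M-V/def2-TZVP//B3LYP-D3(BJ)/def2-SVP in the gas phase was 8.7 kcal/mol too low.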